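Start at the reactant end, with every bond still as drawn: `O=C1OC(C(F)(F)F)=C(F)C1=O`. With labels, that is `FC(F)(F)[C:2]1=[C:7](F)[C:10](=[O:8])[C:1](=[O:5])[O:9]1`. The ring has five atoms: C2, C7, C10, C1 and O9. C2 carries the trifluoromethyl group and C7 carries a fluorine, and these two carbons share the ring double bond. C10 and C1 are neighbours, each a carbonyl carbon, with O8 on C10 and O5 on C1. O9 is the ring oxygen, joined to C1 on one side and to C2 on the other.

The whole reaction as drawn: `FC(F)(F)[C:2]1=[C:7](F)[C:10](=[O:8])[C:1](=[O:5])[O:9]1>>[O+:5]#[C-:1].FC(F)(F)[C:2](=[O:9])[C:7](F)=[C:10]=[O:8]`. As drawn, from left to right, this step is a loss of carbon monoxide from a furan-2,3-dione to an alpha-oxoketene.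

Reading the two sides against each other: C1 and O5 leave as one small molecule, and all the other heavy atoms stay in one open chain. For that, two bonds break, O9-C1 and C1-C10, and no new bond forms between atoms that were apart. C1 ends up bonded to O5 alone, and C1-O5 is drawn triple on the right-hand side. O9-C2 rises to a double bond. O9 is then the ketone oxygen on C2. C7-C2 drops to a single bond. C10-C7 rises to a double bond. C10 then stands between C7 and O8 in the ketene. C1 is the atom to keep an eye on.

Two conventions for what comes next. Unless something else is named, an energy here is an electronic energy at B3LYP-D3(BJ)/def2-SVP in the gas phase, and a barrier is counted from the minimum at the reactant end of the path. Also, the charges are IAO charges and the bond orders are of Wiberg's kind, in the IAO basis.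

Now look at C1 and its two ring neighbours, O9 and C10: 24% into the stretch of the path in which the bonds change, the electronic energy at B3LYP-D3(BJ)/def2-SVP in the gas phase stands at 20.8 kcal/mol above the minimum at the reactant end of the path; O9-C1 is 1.91 Å long (bond order 0.42), C1-C10 is 1.66 Å long (0.77).

Do O9-C1 and C1-C10 go at the same time, or one after the other? Along the path C1-C10 lags behind O9-C1. O9-C1 is half changed at 20% of the stretch of the path in which the bonds change, and C1-C10 is half changed at 48% of that stretch.

Where does the transition state lie along this stretch? The transition state comes at 54% of that stretch, and judged by how far the bond changes have come, the transition state is late.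

How high is it? The climb comes out as a barrier of 28.5 kcal/mol in electronic energy above the minimum at the reactant end of the path at B3LYP-D3(BJ)/def2-SVP in the gas phase. Beside it stands a barrier of 28.1 kcal/mol in electronic energy above the minimum at the reactant end of the path at ωB97M-V/def2-TZVP//B3LYP-D3(BJ)/def2-SVP in the gas phase.

Back to C1, with O9 and C10 as the atoms to read off: 98% into the stretch of the path in which the bonds change, the electronic energy at B3LYP-D3(BJ)/def2-SVP in the gas phase stands at 26.0 kcal/mol above the minimum at the reactant end of the path; O9-C1 is 2.55 Å long (bond order 0.06), C1-C10 is 2.68 Å long (0.06).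

The point at 98% of that stretch is not the path's end: its energy stands 4.1 kcal/mol above the minimum at the product end of the path. The whole step carries a 21.9 kcal/mol reaction energy in electronic energy between the minima at the two ends of the path at B3LYP-D3(BJ)/def2-SVP in the gas phase.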